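`O=[C:9]1CC[N:7]1[CH3:8]`

A methyl group sits on the ring nitrogen N7, with C8 as its carbon, and the carbonyl carbon C9 stands next to N7 in the step `O=[C:9]1CC[N:7]1[CH3:8]>>O=[C:9]1CC[NH+:7]1[CH2-:8]`. What changes in this step is this: a hydrogen-nitrogen bond forms and a carbon-hydrogen bond breaks; the class of this step holds steps that start from one molecule, taken from two public data sets and computed anew, that share one pattern of such changes with it. The sorting looks at the changing bonds and at which of them share an atom, at nothing beyond in the molecule; the members hold up to 9 non-hydrogen atoms. The reactant is a four-membered lactam, whose ring consists of N7, C9 and two methylene carbons. C9 carries the carbonyl oxygen through a double bond and is joined within the ring to N7 and to one of the methylene carbons. N7 has three bonds, all to carbon: to C9, to C8 and to the other ring methylene; as drawn it bears neither a hydrogen nor a charge. C8 bears three hydrogens, among them H8, and its remaining bond runs to N7. H8 thus passes between two directly bonded atoms. The C8-H8 bond breaks and the N7-H8 bond forms in the same step. In the product, N7 bears the former H8 as its new substituent and a formal positive charge, while C8 is a methylene end with two hydrogens and a formal negative charge. The geometries come from B3LYP-D3(BJ)/def2-SVP; the barriers, electronic energies in the gas phase, count from the minimum at the reactant end of the path. The barrier of this step: 99.9 kcal/mol at B3LYP/def2-SVP; 99.3 kcal/mol at B3LYP-D3(BJ)/def2-SVP; the move, -0.6 kcal/mol. The class's own record, 223 steps computed alike: a median move of -0.2 kcal/mol, eight of ten from -0.6 kcal/mol to +0.2 kcal/mol: this step lies at the lower edge of that span. A small median move, -0.2 kcal/mol: the allowance is what to mind; take the barrier at B3LYP/def2-SVP of a next step computed alike and add the median of its class; the barrier at B3LYP-D3(BJ)/def2-SVP should lie within 0.4 kcal/mol of that: in the class itself that held for eight of ten or more of the steps. 0.6 kcal/mol is this step's miss with nothing added, 0.4 kcal/mol its miss with the median added (99.9 kcal/mol gives 99.7 kcal/mol, against 99.3 kcal/mol at B3LYP-D3(BJ)/def2-SVP); the second is within the allowance. This step is one of the 223 steps counted.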